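I take the drawing as it stands: `O=C(C(F)(F)F)[C:9]#[N+:1][S-:8].C1C[C:5](=[O:4])CCO1>>O=C(C(F)(F)F)[C:9]1=[N:1][S:8][O:4][C:5]12CCOCC2`. C9 carries a carbonyl group, and that carbonyl carbon carries a trifluoromethyl group. On its other side, C9 has a triple bond to N1, which bears a formal positive charge. N1 is bonded to S8, which bears a formal negative charge. So the charges sit on neighbouring atoms, at the end of a straight chain.

The other partner is a ring of six atoms with one ring oxygen. C5 belongs to that ring and has a double bond to O4. A methylene group stands on each side of C5.

Now the right-hand side. C9-C5 is a new bond. S8-O4 is a new bond. C5-O4 drops to a single bond, and C9-N1 is drawn double. C9, N1, S8, O4 and C5 now make up a new ring, and C5 belongs to both rings of the product.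

As drawn, from left to right, this step is a 1,3-dipolar cycloaddition of a nitrile sulfide to a carbonyl group. This way round is computed here as a rival to the other one; whether partners of these two kinds take it in an experiment is not said here.

So what do I have to settle? How high is the barrier? What happens to that figure when the kind of energy changes? What happens when the level changes? Where does the step end?

I fix my terms: what follows is electronic energy at ωB97M-V/def2-TZVP on geometries from B3LYP-D3(BJ)/def2-SVP in the gas phase wherever nothing else is named, with each barrier counted from the separated molecules. The saddle point has a barrier in electronic energy above the separated molecules at ωB97M-V/def2-TZVP//B3LYP-D3(BJ)/def2-SVP in the gas phase that comes to 17.0 kcal/mol.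

That is my bare starting figure. Zero-point energy is the vibrational energy that a molecule keeps even at absolute zero. With that term in, I have a barrier in electronic energy with zero-point energy above the separated molecules at ωB97M-V/def2-TZVP//B3LYP-D3(BJ)/def2-SVP in the gas phase that comes to 17.9 kcal/mol. At the geometry's own level, going from electronic energy to electronic energy with zero-point energy at B3LYP-D3(BJ)/def2-SVP in the gas phase moves the barrier, counted from the separated molecules, by 0.9 kcal/mol, which counts as about the same.

Next comes a barrier in enthalpy above the separated molecules at ωB97M-V/def2-TZVP//B3LYP-D3(BJ)/def2-SVP in the gas phase that comes to 17.3 kcal/mol. Again at the geometry's own level, going from electronic energy to enthalpy at B3LYP-D3(BJ)/def2-SVP in the gas phase moves the barrier, counted from the separated molecules, by 0.3 kcal/mol, which counts as about the same.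

I move on to free energy. Now I write down a barrier in free energy (harmonic, 1 atm) above the separated molecules at ωB97M-V/def2-TZVP//B3LYP-D3(BJ)/def2-SVP in the gas phase that comes to 32.1 kcal/mol. Going from electronic energy to free energy (harmonic, 1 atm) at B3LYP-D3(BJ)/def2-SVP in the gas phase raises the barrier, counted from the separated molecules, by 15.1 kcal/mol.

Then I change the treatment of the low modes. That step leaves me with a barrier in free energy (low modes after Grimme, 1 atm) above the separated molecules at ωB97M-V/def2-TZVP//B3LYP-D3(BJ)/def2-SVP in the gas phase that comes to 32.5 kcal/mol.

The standard state is the last thing to change. With harmonic modes, I get a barrier in free energy (harmonic, 1 M) above the separated molecules at ωB97M-V/def2-TZVP//B3LYP-D3(BJ)/def2-SVP in the gas phase that comes to 30.2 kcal/mol. With the other treatment of the low modes, I get a barrier in free energy (low modes after Grimme, 1 M) above the separated molecules at ωB97M-V/def2-TZVP//B3LYP-D3(BJ)/def2-SVP in the gas phase that comes to 30.6 kcal/mol.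

Back to bare electronic energy. I keep the geometries and change only the level. Across the five levels, the barrier in electronic energy above the separated molecules in the gas phase, always with the saddle point and the minima on both sides as optimised at B3LYP-D3(BJ)/def2-SVP, comes to 13.5 kcal/mol at B3LYP-D3(BJ)/def2-SVP, 12.4 kcal/mol at PBE0-D3(BJ)/def2-SVP, 17.3 kcal/mol at ωB97X-D/def2-SVP, 20.3 kcal/mol at ωB97X-D/def2-TZVP and 17.0 kcal/mol at ωB97M-V/def2-TZVP.

I take the shifts one at a time. Set against B3LYP-D3(BJ)/def2-SVP, PBE0-D3(BJ)/def2-SVP//B3LYP-D3(BJ)/def2-SVP lowers the barrier, counted from the separated molecules, by 1.1 kcal/mol, both in electronic energy in the gas phase. Next, set against B3LYP-D3(BJ)/def2-SVP, ωB97X-D/def2-SVP//B3LYP-D3(BJ)/def2-SVP raises the barrier, counted from the separated molecules, by 3.8 kcal/mol, both in electronic energy in the gas phase. And with the triple-zeta basis, set against B3LYP-D3(BJ)/def2-SVP, ωB97X-D/def2-TZVP//B3LYP-D3(BJ)/def2-SVP raises the barrier, counted from the separated molecules, by 6.8 kcal/mol, both in electronic energy in the gas phase.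

Now the end of the path. The step has a reaction energy of -26.3 kcal/mol in electronic energy between the minima at the two ends of the path at ωB97M-V/def2-TZVP//B3LYP-D3(BJ)/def2-SVP in the gas phase. The path also has a reaction energy of -11.4 kcal/mol in electronic energy between the minima at the two ends of the path at B3LYP-D3(BJ)/def2-SVP in the gas phase.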